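We start from the bonds on the board: `CCC[C:1]#[N+:7][S-:6].CS[CH:2]=[CH2:9]>>CCC[C:1]1=[N:7][S:6][CH2:9][C@@H:2]1SC`. C1-C2 is a new bond and S6-C9 is a new bond, and each joins one end of `CCC[C:1]#[N+:7][S-:6]` to one end of `[CH2:9]=[CH:2]SC`. C2-C9 drops to a single bond, and C1-N7, triple on the left, stands double on the right. The product `CCC[C:1]1=[N:7][S:6][CH2:9][C@@H:2]1SC` carries a five-membered ring. C1 keeps the propyl chain and C2 keeps the methylthio group.

The step drawn here, read from left to right, is a 1,3-dipolar cycloaddition of a nitrile sulfide to an alkene.

Now, what do we quote when a colleague asks for the barrier of this one saddle point? How high is it in bare electronic energy? Where does it stand as we pass from one kind of energy to the next? And how far does it move when we keep the geometries and change the level?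

We fix our convention: energies are given in electronic energy at ωB97M-V/def2-TZVP//B3LYP-D3(BJ)/def2-SVP in the gas phase, unless something else is named, and a barrier is counted from the separated molecules. For the saddle point, the calculation finds a 10.9 kcal/mol barrier in electronic energy above the separated molecules at ωB97M-V/def2-TZVP//B3LYP-D3(BJ)/def2-SVP in the gas phase.

Let us walk through the kinds of energy, one column at a time. With zero-point energy included, we write down an 11.8 kcal/mol barrier in electronic energy with zero-point energy above the separated molecules at ωB97M-V/def2-TZVP//B3LYP-D3(BJ)/def2-SVP in the gas phase. At the geometry's own level, going from electronic energy to electronic energy with zero-point energy at B3LYP-D3(BJ)/def2-SVP in the gas phase moves the barrier, counted from the separated molecules, by 0.9 kcal/mol, which counts as about the same.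

The enthalpy of activation is the heat we have to put in at constant pressure to take the reactants to the saddle point. For this step the enthalpy column holds an 11.4 kcal/mol barrier in enthalpy above the separated molecules at ωB97M-V/def2-TZVP//B3LYP-D3(BJ)/def2-SVP in the gas phase. Beside it we note that going from electronic energy to enthalpy at B3LYP-D3(BJ)/def2-SVP in the gas phase moves the barrier, counted from the separated molecules, by 0.5 kcal/mol, which counts as about the same.

The harmonic free energy is the next column, and there the saddle point has a 24.4 kcal/mol barrier in free energy (harmonic, 1 atm) above the separated molecules at ωB97M-V/def2-TZVP//B3LYP-D3(BJ)/def2-SVP in the gas phase. At the geometry's own level, going from electronic energy to free energy (harmonic, 1 atm) at B3LYP-D3(BJ)/def2-SVP in the gas phase raises the barrier, counted from the separated molecules, by 13.5 kcal/mol.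

What happens when we treat the low modes after Grimme? The column then holds a 25.2 kcal/mol barrier in free energy (low modes after Grimme, 1 atm) above the separated molecules at ωB97M-V/def2-TZVP//B3LYP-D3(BJ)/def2-SVP in the gas phase. Beside it, going from electronic energy to free energy (low modes after Grimme, 1 atm) at B3LYP-D3(BJ)/def2-SVP in the gas phase raises the barrier, counted from the separated molecules, by 14.2 kcal/mol.

The standard state is the last thing we vary among the kinds of energy. In the harmonic treatment we arrive at a 22.5 kcal/mol barrier in free energy (harmonic, 1 M) above the separated molecules at ωB97M-V/def2-TZVP//B3LYP-D3(BJ)/def2-SVP in the gas phase. Alongside, going from electronic energy to free energy (harmonic, 1 M) at B3LYP-D3(BJ)/def2-SVP in the gas phase raises the barrier, counted from the separated molecules, by 11.6 kcal/mol. With the low modes after Grimme, the board carries a 23.3 kcal/mol barrier in free energy (low modes after Grimme, 1 M) above the separated molecules at ωB97M-V/def2-TZVP//B3LYP-D3(BJ)/def2-SVP in the gas phase. Next to that, going from electronic energy to free energy (low modes after Grimme, 1 M) at B3LYP-D3(BJ)/def2-SVP in the gas phase raises the barrier, counted from the separated molecules, by 12.3 kcal/mol.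

Now we rub out the thermal columns, hold the geometries still and swap the level. What does each level give for the same saddle point?

With the saddle point and the minima on both sides kept as optimised at B3LYP-D3(BJ)/def2-SVP, the barrier in electronic energy above the separated molecules in the gas phase comes to 5.6 kcal/mol at B3LYP-D3(BJ)/def2-SVP, 10.7 kcal/mol at M06-2X/6-311+G(d,p), 4.7 kcal/mol at PBE0-D3(BJ)/def2-SVP and 10.9 kcal/mol at ωB97M-V/def2-TZVP.

And which way does each of the two other levels go from the level of the geometry?

Set against B3LYP-D3(BJ)/def2-SVP, M06-2X/6-311+G(d,p)//B3LYP-D3(BJ)/def2-SVP raises the barrier, counted from the separated molecules, by 5.1 kcal/mol, both in electronic energy in the gas phase.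

Set against B3LYP-D3(BJ)/def2-SVP, PBE0-D3(BJ)/def2-SVP//B3LYP-D3(BJ)/def2-SVP moves the barrier, counted from the separated molecules, by 0.8 kcal/mol, which counts as about the same, both in electronic energy in the gas phase.

Where does the step lead?

The step has a reaction energy in electronic energy between the minima at the two ends of the path at ωB97M-V/def2-TZVP//B3LYP-D3(BJ)/def2-SVP in the gas phase that comes to -41.0 kcal/mol.

The path also has a reaction energy in electronic energy between the minima at the two ends of the path at B3LYP-D3(BJ)/def2-SVP in the gas phase that comes to -33.0 kcal/mol.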